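At the reactant end of the path two separate molecules are present, an azide that carries a methoxycarbonyl group and an alkene that carries a propyl chain and a methyl group. The step as drawn is `COC(=O)[N:3]=[N+:1]=[N-:9].CCC/[CH:5]=[CH:8]\C>>CCC[C@H:5]1[N:3](C(=O)OC)[N:1]=[N:9][C@H:8]1C`. The step drawn here, read from left to right, is a 1,3-dipolar cycloaddition of an azide to an alkene.

In the azide `COC(=O)[N:3]=[N+:1]=[N-:9]` three nitrogen atoms form a chain. N3 bears the methoxycarbonyl group and is double-bonded to the central atom N1, which carries the formal positive charge. N1 is double-bonded in turn to the terminal atom N9, which carries the formal negative charge. In the alkene `C/[CH:8]=[CH:5]\CCC`, C5 and C8 share the double bond; C5 bears the propyl chain, C8 the methyl group, and each of the two bears one hydrogen. Setting the two sides of the drawing against each other gives the changes. Two bonds form, N3-C5 and N9-C8. The product holds a ring of five atoms, in the sequence N3, N1, N9, C8, C5. C5-C8 drops to a single bond, and N3-N1 drops to a single bond. N1-N9 is drawn double on both sides. N3 keeps its methoxycarbonyl group, C5 its propyl chain and C8 its methyl group, and C5 and C8 are stereocentres in the drawn product.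

The course between these two drawings is what the calculation adds. Unless something else is named, barriers are counted from the complex of the two partners and given in electronic energy, in the gas phase, at B3LYP-D3(BJ)/def2-SVP. Bond orders are Wiberg bond orders in the IAO basis. The path runs in one stage.

The atoms to look at are N3 and C5 on one side, N9 and C8 on the other. Once 3% of the stretch of the path in which the bonds change lies behind, the electronic energy at B3LYP-D3(BJ)/def2-SVP in the gas phase has come to 12.4 kcal/mol above the complex of the two partners; N3-C5 measures 2.52 Å (bond order 0.06), N9-C8 measures 2.64 Å (0.06).

Where does the transition state lie? The transition state is reached at 43% of the stretch of the path in which the bonds change. The same two pairs of atoms, N3 with C5 and N9 with C8, are the ones to read at that place. Once 43% of the stretch of the path in which the bonds change lies behind, the electronic energy at B3LYP-D3(BJ)/def2-SVP in the gas phase has come to 19.5 kcal/mol above the complex of the two partners; N3-C5 measures 2.22 Å (bond order 0.28), N9-C8 measures 2.12 Å (0.37). At 43% of that stretch the path is not yet at its end: the energy there lies 40.5 kcal/mol above the minimum at the product end of the path. The calculation gives a reaction energy of -21.0 kcal/mol between the minima at the two ends of the path, in electronic energy at B3LYP-D3(BJ)/def2-SVP in the gas phase.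

Is the transition state early or late, judged by the two forming bonds? Early or late is judged here by the bond orders: on average the two forming bonds have come 33% of their way at the transition state (early under 40%, late over 60%), which makes it early; the place on the way, in per cent of the stretch, is a second measure.

How high is the climb to the transition state? The calculation puts the step at a barrier of 19.5 kcal/mol above the complex of the two partners, in electronic energy at B3LYP-D3(BJ)/def2-SVP in the gas phase. Beside it stands a barrier of 25.0 kcal/mol above the complex of the two partners, in electronic energy at ωB97M-V/def2-TZVP//B3LYP-D3(BJ)/def2-SVP in the gas phase.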